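The 3-methoxyphenyl member: `COc1cccc(/[N:7]=[CH:9]/[CH:3]=[C:1](/C)[CH3:2])c1>>COc1cccc([NH:7]/[CH:9]=[CH:3]\[C:1](C)=[CH2:2])c1`

The cyclopropyl member: `C/[C:1]([CH3:2])=[CH:3]/[CH:9]=[N:7]/C1CC1>>C[C:1](=[CH2:2])/[CH:3]=[CH:9]\[NH:7]C1CC1`

As drawn, from left to right, either reaction is a [1,5] sigmatropic shift of hydrogen from a methyl group, cis to the imine carbon and facing the lone pair of nitrogen, to the nitrogen of a 1-azadiene, giving a dienamine.

Only one thing differs between the two structures: the group on N7. The 3-methoxyphenyl member has a benzene ring there, with a methoxy group meta to the ring carbon that carries the nitrogen. The cyclopropyl member has a three-membered carbon ring, attached through one of its carbons. Note for later: that group sits directly on N7, an atom that gains a bond in the reaction. The bond from N7 to the group itself is drawn unchanged on both sides.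

The rest of each reactant is identical. N7 is double-bonded to C9, C9 is joined to C3, and C3 is double-bonded to C1, which carries two methyl groups. One of those methyls is C2, the carbon that holds H2.

For both reactions, the H2-C2 bond breaks and the H2-N7 bond forms. Along the chain, C2-C1 rises to a double bond, C1-C3 drops to a single bond, C3-C9 rises to a double bond, and C9-N7 drops to a single bond. Each product is a dienamine: N7 carries the former H2 and its group, and C1 bears a terminal methylene, C2, plus the remaining methyl.

The two barriers have the same kind of zero: the reactant at its lowest located minimum; at 1.0 kcal/mol or less a gap counts as too close to call; each structure is optimised at B3LYP-D3(BJ)/def2-SVP, and the harmonic frequencies are computed on it at the same level; the level and the medium stay the same throughout: B3LYP-D3(BJ)/def2-SVP, in the gas phase; to get the zero-point-corrected energy, the harmonic vibrations' zero-point energy is added to the electronic energy. The 3-methoxyphenyl member comes to a barrier of 24.9 kcal/mol in electronic energy, the cyclopropyl member to one of 28.6 kcal/mol, a gap of 3.7 kcal/mol with the 3-methoxyphenyl member as the lower. The barriers in the zero-point-corrected energy are 22.2 kcal/mol for the 3-methoxyphenyl member and 25.9 kcal/mol for the cyclopropyl member; between the two lies a gap of 3.7 kcal/mol, the 3-methoxyphenyl member being the lower. From electronic energy to the zero-point-corrected energy the 3-methoxyphenyl member's barrier moves by -2.7 kcal/mol and the cyclopropyl member's by -2.7 kcal/mol; the gap, the cyclopropyl member's barrier less the 3-methoxyphenyl member's, stays at +3.7 kcal/mol: unchanged to the tenth. Taking the counted pairs of the class together, 59 pairs of 47 reactions, a single barrier moves by a median of 2.8 kcal/mol, the gap of a pair by a median of 0.1 kcal/mol, signs left aside; eight of ten gaps stay within 0.2 kcal/mol; where the gap is called in electronic energy, in 44 pairs, the order holds in the zero-point-corrected energy in 43, turns in none and is too close to call in 1; the count takes in this pair too. Where a further pair of the class comes in, the gap in the zero-point-corrected energy is usually found within 0.2 kcal/mol of the gap in electronic energy; a single barrier is another matter: its median move, 2.8 kcal/mol, is at least twice the gap's, 0.1 kcal/mol; none of these numbers says how accurate the harmonic treatment is. With 0.0 kcal/mol, the move of this pair's gap lies within the allowance of 0.2 kcal/mol; the order of the two holds, with the 3-methoxyphenyl member the lower in electronic energy as in the zero-point-corrected energy.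

How often such an estimate holds was counted on some computed cases of the class; for further cases it may hold less often.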